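You begin with the bonds that have to be made and broken, and the labels on this reaction name them: `C[C:4](=O)[C@:7]1(C)[CH:3]=[CH:5][C:1](C(F)(F)F)=[CH:9]1>>C[C:4](=O)[C@H:3]1[C:7](C)=[CH:9][C:1](C(F)(F)F)=[CH:5]1`. The step drawn here, read from left to right, is a [1,5]-sigmatropic shift of an acyl group around a cyclopentadiene ring. Which bonds are they? C4-C3 forms and C4-C7 breaks. Those are the one bond made and the one bond broken; the other changes lie in the bond orders of the ring.

Now read the reactant with me. What is it? A five-membered carbon ring, running C7, C3, C5, C1, C9 and back to C7. C7 is its one saturated ring atom, and it has four carbon neighbours: C3 and C9 in the ring, a methyl group, and C4. C4 is the carbonyl carbon of an acetyl group: it bears a methyl group and a doubly bonded oxygen, and its third bond is the C4-C7 bond you have to break. The ring holds two double bonds, C3-C5 and C1-C9. C3, C5 and C9 each bear one hydrogen, and C1 bears a trifluoromethyl group.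

What sits at the two ends of the shift? C7 holds the methyl group and C3 holds a hydrogen, and these two atoms are direct neighbours in the ring. What happens to the ring bonds? C3-C5 drops to a single bond, C1-C9 drops to a single bond, C7-C9 rises to a double bond and C5-C1 rises to a double bond.

And the product? Its new bond joins the acetyl carbon C4 to C3, which is now the saturated ring atom and a stereocentre bearing a hydrogen and the acetyl group, while C7 keeps its methyl group on the new C7-C9 double bond and C1 keeps its trifluoromethyl group on the new C5-C1 double bond.

The geometries come from B3LYP-D3(BJ)/def2-SVP; the barriers, electronic energies in the gas phase, count from the reactant at its lowest located minimum. From B3LYP/def2-SVP to B3LYP-D3(BJ)/def2-SVP this step's barrier goes from 17.4 kcal/mol to 17.4 kcal/mol: by 0.0 kcal/mol. Its class, 136 steps computed alike, has a median of +0.4 kcal/mol for that change, with eight of ten from -0.3 kcal/mol to +1.2 kcal/mol: this step lies inside that span. The class's median move, +0.4 kcal/mol, is small: what counts on a next step of this class computed alike is the allowance: the barrier at B3LYP/def2-SVP with the median added came within 0.8 kcal/mol of the barrier at B3LYP-D3(BJ)/def2-SVP in eight of ten or more of these steps. This step's own sum, 17.8 kcal/mol, misses its barrier at B3LYP-D3(BJ)/def2-SVP by 0.4 kcal/mol: within the allowance; with nothing added the two barriers lie 0.0 kcal/mol apart; this step is itself among the 136 steps counted.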